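The ring to watch: at the saddle point of `O=C1CC[N+:1](=[CH2:3])[N-:4]1.COC[N:5]=[CH2:2]>>COC[N:5]1[N:4]2C(=O)CC[N:1]2[CH2:3][CH2:2]1`, the reacting atoms C3, N1, N4, N5 and C2 form a ring of five. Reading the drawing, `[CH2:3]=[N+:1]1CCC(=O)[N-:4]1` has a positive charge on N1, which is double-bonded to C3, and a negative charge on N4, which is bonded to the carbonyl carbon. The partner `[CH2:2]=[N:5]COC` carries a methoxymethyl group on N5, which is double-bonded to C2. Two bonds form, C3-C2 and N4-N5. C3-N1 drops to a single bond, and so does C2-N5. In the product `COCN1CCN2CCC(=O)N21` the formal charges are gone. As drawn, from left to right, this step is a 1,3-dipolar cycloaddition of an azomethine imine to an imine. This way round is computed here as a rival to the other one; whether partners of these two kinds take it in an experiment is not said here.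

The saddle point and the minima on both sides were optimised at B3LYP-D3(BJ)/def2-SVP; every other level in these notes is a single point on those geometries. How high is the barrier at the geometry's own level? What do the other levels give for this saddle point? And how far does each one stand from the geometry's own level? Convention for these notes: the level is B3LYP-D3(BJ)/def2-SVP in the gas phase and the energies are given in electronic energy, unless something else is named; a barrier is counted from the separated molecules.

For the geometry's own level, the calculation gives a 7.3 kcal/mol barrier in electronic energy above the separated molecules at B3LYP-D3(BJ)/def2-SVP in the gas phase. Changing the basis set brings a 6.8 kcal/mol barrier in electronic energy above the separated molecules at B3LYP-D3(BJ)/6-31G(d)//B3LYP-D3(BJ)/def2-SVP in the gas phase. The next single point yields a 15.9 kcal/mol barrier in electronic energy above the separated molecules at B3LYP/def2-SVP//B3LYP-D3(BJ)/def2-SVP in the gas phase. Its twin with the other basis set has a 15.4 kcal/mol barrier in electronic energy above the separated molecules at B3LYP/6-31G(d)//B3LYP-D3(BJ)/def2-SVP in the gas phase. Another level brings a 9.2 kcal/mol barrier in electronic energy above the separated molecules at M06-2X/6-31G(d)//B3LYP-D3(BJ)/def2-SVP in the gas phase. The remaining single point comes out at a 10.8 kcal/mol barrier in electronic energy above the separated molecules at PBE0-D3(BJ)/def2-TZVP//B3LYP-D3(BJ)/def2-SVP in the gas phase.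

Now the reaction energies, level by level in the same order. The relaxed end points start with a reaction energy in electronic energy between the separate, relaxed molecules of the two sides at B3LYP-D3(BJ)/def2-SVP in the gas phase that comes to -21.4 kcal/mol. Next in line stands a reaction energy in electronic energy between the separate, relaxed molecules of the two sides at B3LYP-D3(BJ)/6-31G(d)//B3LYP-D3(BJ)/def2-SVP in the gas phase that comes to -20.0 kcal/mol. The following pair opens with a reaction energy in electronic energy between the separate, relaxed molecules of the two sides at B3LYP/def2-SVP//B3LYP-D3(BJ)/def2-SVP in the gas phase that comes to -12.7 kcal/mol. Its twin has a reaction energy in electronic energy between the separate, relaxed molecules of the two sides at B3LYP/6-31G(d)//B3LYP-D3(BJ)/def2-SVP in the gas phase that comes to -11.3 kcal/mol. Then comes a reaction energy in electronic energy between the separate, relaxed molecules of the two sides at M06-2X/6-31G(d)//B3LYP-D3(BJ)/def2-SVP in the gas phase that comes to -26.7 kcal/mol. The series closes with a reaction energy in electronic energy between the separate, relaxed molecules of the two sides at PBE0-D3(BJ)/def2-TZVP//B3LYP-D3(BJ)/def2-SVP in the gas phase that comes to -21.6 kcal/mol.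

Now the shifts of the barrier, each level against the geometry's own. Basis set comes up again at the start: in electronic energy in the gas phase, the change from B3LYP-D3(BJ)/def2-SVP to B3LYP-D3(BJ)/6-31G(d)//B3LYP-D3(BJ)/def2-SVP moves the barrier, counted from the separated molecules, by 0.5 kcal/mol, which counts as about the same. For the next level, in electronic energy in the gas phase, the change from B3LYP-D3(BJ)/def2-SVP to B3LYP/def2-SVP//B3LYP-D3(BJ)/def2-SVP raises the barrier, counted from the separated molecules, by 8.6 kcal/mol. For its twin, in electronic energy in the gas phase, the change from B3LYP-D3(BJ)/def2-SVP to B3LYP/6-31G(d)//B3LYP-D3(BJ)/def2-SVP raises the barrier, counted from the separated molecules, by 8.1 kcal/mol. Then, in electronic energy in the gas phase, the change from B3LYP-D3(BJ)/def2-SVP to M06-2X/6-31G(d)//B3LYP-D3(BJ)/def2-SVP raises the barrier, counted from the separated molecules, by 1.9 kcal/mol. Finally, in electronic energy in the gas phase, the change from B3LYP-D3(BJ)/def2-SVP to PBE0-D3(BJ)/def2-TZVP//B3LYP-D3(BJ)/def2-SVP raises the barrier, counted from the separated molecules, by 3.5 kcal/mol.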